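The ring of atoms in which the bonds change at the saddle point comes out of this reaction as drawn: `C[CH2:8][O:4][C:6](=O)CO>>C[CH:8]=[O:4].O=[CH:6]CO`. What changes in this step is this: a carbon-hydrogen bond forms, a carbon-hydrogen bond breaks, a carbon-oxygen bond breaks and a carbon-oxygen single bond becomes a double bond; the class of this step holds steps that start from one molecule, taken from two public data sets and computed anew, that share one pattern of such changes with it. For the class it counts which bonds change and which of them share an atom, nothing else in the molecule; no member has more than 9 non-hydrogen atoms. The starting molecule, `C[CH2:8][O:4][C:6](=O)CO`, is ethyl glycolate, the ethyl ester of hydroxyacetic acid. O4 is the ester oxygen, bonded to C6 on one side and to C8 on the other. C6 is the carbonyl carbon of the ester; besides O4 it bears the carbonyl oxygen and a hydroxymethyl group. C8 is the methylene carbon of the ethyl group; besides O4 it bears a methyl group, H8 and one further hydrogen. At the saddle point the reacting atoms C8, H8, C6 and O4 form a ring of four atoms. C8-H8 breaks and C6-H8 forms, which hands H8 from the ethyl group to the carbonyl carbon. O4-C6 breaks as well, which splits the ester into two molecules, and C8-O4 rises to a double bond. Each product is an aldehyde: in acetaldehyde, `C[CH:8]=[O:4]`, C8 now carries a double bond to O4 and one hydrogen, and in glycolaldehyde, `O=[CH:6]CO`, C6 now carries the former H8 as the aldehyde hydrogen. The two barriers told here count from the minimum at the reactant end of the path; in this class one molecule passes through the saddle point; all at B3LYP-D3(BJ)/def2-SVP, geometries and harmonic frequencies too, as an ideal gas at 298.15 K and 1 atm. The Gibbs free energy of activation is the electronic barrier plus the changes in zero-point energy and thermal enthalpy, plus the entropy term, which is minus the temperature times the change in entropy. A correction of -4.0 kcal/mol leads from this step's barrier of 76.1 kcal/mol in electronic energy to 72.1 kcal/mol in free energy. 63 steps of the class are counted: their median correction is -4.1 kcal/mol, and four of five run from -5.7 kcal/mol to -2.8 kcal/mol; this step's correction lies inside that range. With only the electronic barrier of a further step in hand: take off 4.1 kcal/mol, keep 1.6 kcal/mol as margin; at least four of five counted steps lay inside. Here: 72.0 kcal/mol with the median correction, 72.1 kcal/mol by the calculation: 0.1 kcal/mol apart, inside the margin.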